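`c1cc(O)c(S(Nc2cc(c[c:8]c2OC[CH:4]=[CH2:2])C2(CC2)C#N)(=O)=O)cc1Br`

C2-C8 is the one bond drawn as forming in `c1cc(O)c(S(Nc2cc(c[c:8]c2OC[CH:4]=[CH2:2])C2(CC2)C#N)(=O)=O)cc1Br>>O=S(c1c(ccc(Br)c1)O)(=O)Nc1c2OC[CH:4][CH2:2][c:8]2cc(C2(C#N)CC2)c1`. C2-C4 becomes single, and no bond is drawn as breaking. What happens here is a closure of a six-membered ring by an aryl radical onto an allyl group.

Reading the left side: C8 is the ring carbon carrying the unpaired electron, and C2 is the terminal methylene of the allyl group. C4 is the inner alkene carbon, bonded to C2 and to the methylene on the ether oxygen. That oxygen sits on the ring carbon next to C8. The other ring neighbour of C8 carries only hydrogen. The sulfonamide nitrogen stands on the ring carbon beyond the oxygen-bearing one, and the cyanocyclopropyl group stands opposite the oxygen. On the right side, C2 is a methylene between C8 and C4, and C4 carries the unpaired electron.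

Questions for later me: how close are C2 and C8 at the saddle? How long is C2-C4 there? How large is the barrier, and where does the step finish?

The computed structure shows C2-C8 at 2.34 Å in the transition structure, beside C2-C4 of length 1.35 Å in the transition structure. For the alkene on the left, note C2-C4 measuring 1.32 Å at the reactant end. On the right, the new ring has C2-C8 of length 1.51 Å in the path's last minimum, with C2-C4 at 1.48 Å in the path's last minimum.

Now the energies: the scale is gas-phase electronic energy, from the starting minimum. Both geometries and energies were produced by OrbMol v2, which is a neural network potential. For the climb to the transition state, the calculation returns a barrier that comes to 5.6 kcal/mol. On the energy balance of the step, it has a reaction energy of -39.2 kcal/mol between the two end minima. The barrier belongs to a single initial conformer. The potential imitates ωB97M-V/def2-TZVPD.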